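The bonds this step has to make and break carry their heavy-atom labels in the reaction as drawn: `[H]/[N:9]=[C:7](\C)C[CH2:1][CH:8](O)[NH2:3]>>[H]/[N:3]=[CH:8]\O.C[C:7]1([NH2:9])C[CH2:1]1`. By its class are meant the steps of two public data sets, computed anew, that share its pattern of bonds formed, broken and changed in order between the same elements.

C1-C7 and N9-H3 have to form, and C8-C1 and N3-H3 have to break. Two bonds change in order as well: C8-N3 rises to a double bond and C7-N9 drops to a single bond.

The reactant, `[H]/[N:9]=[C:7](\C)C[CH2:1][CH:8]([NH2:3])O`, is a single open chain with a different group at each end. At one end stands C7, an imine carbon. It carries a methyl group and a chain carbon, and it has its double bond to N9, which bears one hydrogen. At the other end stands C8, which bears one hydrogen, a hydroxyl group and the amino nitrogen N3, and is also joined to the methylene carbon C1. N3 bears two hydrogens, and H3 is one of them. Between C1 and C7 lies one unlabelled methylene carbon, bonded to both, so a bond between C1 and C7 closes a ring of three carbons. The hydrogen that moves is H3, which passes from N3 to N9, while C8 parts from the chain and takes its hydroxyl group and N3 with it. At the saddle point the reacting atoms form a ring of six atoms: C1, C7, N9, H3, N3 and C8. All the species are drawn without formal charges, and one molecule gives two. One product is `[H]/[N:3]=[CH:8]\O`, where C8 now bears a double bond to N3 and keeps its hydroxyl group and its hydrogen. The other is `C[C:7]1([NH2:9])C[CH2:1]1`, a cyclopropane whose C7 bears the methyl group and an amino group built on N9.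

Gas phase, electronic energies, barriers from the minimum at the reactant end of the path; the geometries come from B3LYP-D3(BJ)/def2-SVP. From B3LYP/def2-SVP to B3LYP-D3(BJ)/def2-SVP this step's barrier goes from 70.7 kcal/mol to 69.4 kcal/mol: by -1.3 kcal/mol. For that change the class's median is -0.8 kcal/mol over 42 steps computed alike; eight of ten lie between -2.1 kcal/mol and +0.1 kcal/mol; this step lies inside that span. A next step of this class computed alike: its barrier at B3LYP/def2-SVP plus the class's median, give or take 1.3 kcal/mol, is what to expect at B3LYP-D3(BJ)/def2-SVP: it held in eight of ten or more of these steps. This step's own sum, 69.9 kcal/mol, misses its barrier at B3LYP-D3(BJ)/def2-SVP by 0.5 kcal/mol: within the allowance; without the median added the miss is 1.3 kcal/mol; this step is one of the 42 steps counted. This step's barrier is better taken from ωB97M-V/def2-TZVP, which on the same geometries gives 77.9 kcal/mol.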